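`C[Si](C)(C)O[C:7]1=[CH:4][CH2:1][C:9](=O)[O:2][CH2:6]1`

As drawn, a trimethylsilyloxy group sits on C7 and a carbonyl oxygen on C9, in the reaction `C[Si](C)(C)O[C:7]1=[CH:4][CH2:1][C:9](=O)[O:2][CH2:6]1>>C[Si](C)(C)O[C:7]([CH:4]=[CH2:1])=[CH2:6].O=[C:9]=[O:2]`.

As drawn, from left to right, this step is a retro-hetero-Diels-Alder loss of carbon dioxide from a 3,6-dihydro-2-pyranone to a diene.

The ring of `C[Si](C)(C)O[C:7]1=[CH:4][CH2:1][C:9](=O)[O:2][CH2:6]1` has six members, running C7, C4, C1, C9, O2, C6. C9 is the carbonyl carbon of the ester group, and O2 is the ester oxygen in the ring. C1 and C6 are methylene carbons, with C1 bonded to C9 and C4, and C6 bonded to O2 and C7. C4 carries one hydrogen and shares with C7 the one carbon-carbon double bond of the ring. Two bonds break: C1-C9, between a methylene carbon and the carbonyl carbon, and C6-O2, between the other methylene carbon and the ring oxygen. C9 departs with both its oxygens as `O=[C:9]=[O:2]`. In that molecule O2-C9 rises to a double bond. The four remaining ring carbons make up the open chain `[CH2:1]=[CH:4][C:7](=[CH2:6])O[Si](C)(C)C`. In this chain C1-C4 rises to a double bond, C7-C6 rises to a double bond, and C4-C7 drops to a single bond.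

The structures are the gas-phase ones throughout, and a solvent model is laid on them in single-point calculations; every barrier here is an electronic energy at B3LYP-D3(BJ)/def2-SVP; the zero of every barrier is the reactant at its lowest located minimum. For this step a barrier of 41.1 kcal/mol in the gas phase stands beside one of 38.7 kcal/mol in a conductor-like polarizable continuum model of acetonitrile, a shift of -2.4 kcal/mol with the change of medium. With 493 steps of this class counted, the median shift of the barrier is -2.4 kcal/mol; eight of ten lie between -4.2 kcal/mol and -0.8 kcal/mol; this step is one of the counted; it lies within that span. Should a further step of the class come up, the class's rule gives that step's barrier in the conductor-like model of acetonitrile as the one in the gas phase less 2.4 kcal/mol; the margin that goes with the estimate is 1.8 kcal/mol, the farthest that the span runs from its median; what the margin covers is the shift's spread among the counted steps, not a model's error; more than half of the median shift is margin here (1.8 kcal/mol of 2.4 kcal/mol): the direction carries to a further step, the size much less so. For the step at hand, 41.1 kcal/mol less 2.4 kcal/mol gives 38.7 kcal/mol, the very value computed in the conductor-like model of acetonitrile, to the tenth; had nothing been taken off, 2.4 kcal/mol would lie between the two.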